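In `CC(C)C/[C:4](=[C:7](\C)[N-:9][N+:6]#[C:1]C)[CH3:5]>>CC(C)C[C:4](/[C:7](C)=[N:9]\[N:6]=[CH:1]\C)=[CH2:5]` the bond to be made is H5-C1 and the bond to be broken is H5-C5. As drawn, from left to right, this step is a [1,6] shift of hydrogen from a methyl group, cis to the dipole on the far carbon of the vinyl group, to the nitrile carbon of an N-vinyl nitrile imine, giving an azine. This shift is one of two rival steps of this nitrile imine, and this calculation does not show it to beat the other, ring closure to a 4H-pyrazole. The reactant is neutral overall and carries two formal charges: N6 is positive and N9 is negative. C1 bears a methyl group and is triply bonded to N6, and N6 is singly bonded to N9. N9 is bonded to C7, which bears a second methyl group and a double bond to C4. C4 holds two further substituents: an isobutyl group and the methyl group of C5, one of whose three hydrogens is H5. Along the chain from C5 to C1 lie four atoms: C4, C7, N9 and N6. The product carries no formal charges. C1 bears the former H5 beside its methyl group, and N6-C1 is a double bond in place of the triple bond. C5 is a methylene end, as C5-C4 rises to a double bond. C7-N9 rises to a double bond, and C4-C7 drops to a single bond. Nothing was optimised in a solvent model: the gas-phase geometries are kept, and the energy in such a model is computed on them as they are; barriers are heights above the reactant at its lowest located minimum; one level serves throughout, B3LYP-D3(BJ)/def2-SVP, and the energies are electronic. This step has a barrier of 22.9 kcal/mol in the gas phase and one of 22.3 kcal/mol in a conductor-like polarizable continuum model of acetonitrile: a change of -0.6 kcal/mol. In the class as counted, 99 steps, the same change of medium shifts the barrier by -0.7 kcal/mol in the median, and by -1.1 kcal/mol to -0.3 kcal/mol in eight of ten; this step does not belong to those counted and lies within that span. Should a further step of the class come up, the barrier in the conductor-like model of acetonitrile is estimated as the one in the gas phase less 0.7 kcal/mol, plus or minus 0.4 kcal/mol, the span's greatest distance from the median; the margin takes up the spread of the shift: how near a continuum model comes to a real solvent is another matter; the margin of this class is larger than half of its median shift (0.4 kcal/mol against 0.7 kcal/mol): in eight of ten counted steps the barrier shifts the same way, by -1.1 kcal/mol at one end and -0.3 kcal/mol at the other, so the class gives the direction and not the size. This step's barrier by the rule is 22.9 kcal/mol less 0.7 kcal/mol, which is 22.2 kcal/mol; in the conductor-like model of acetonitrile the calculation finds 22.3 kcal/mol; the gap, 0.1 kcal/mol, lies inside the margin; had nothing been taken off, 0.6 kcal/mol would lie between the two.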